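How high is the barrier for this ring to move? Begin with the drawing: `[c:8]1(ncc([nH]1)-c1cc2ccccc2cc1)[C@H:6]1[CH2:2][N:3]([CH2:7][CH2:9][N:4]1[C:10]([CH3:5])=O)[CH2:1]CCC(=O)CC`. Both energies and geometries were obtained with OrbMol v2, which is a neural network potential. The moving ring runs C7-C9-N4-C6-C2-N3, and N3 joins back to C7. C2, C7 and C9 are plain methylene carbons, while C6 is the only stereocentre. N3 and N4 face each other across the ring. N3 carries a chain that starts at C1 and runs through methylene carbons to a ketone with an ethyl group beyond it. N4 carries an acetyl group through C10, which makes N4-C10 an amide bond. C6 carries an imidazole ring through C8, and that ring bears a naphthalene unit. What happens here is a piperazine ring passing out of its chair. Which shape does the ring start from, and which shape does it reach? Where do the groups on C6 and N3 sit? What happens at N4 and its acetyl group on the way up? How far apart in energy do the two ends lie? From the chair the ring moves to a twist-boat. The chair is the one in which C8 on C6 is axial and C1 on N3 is axial. A chair with an axial group need not be the lower of the ring's two chairs. The potential mimics ωB97M-V in def2-TZVPD. At the top of the barrier the sum of the three bond angles at N4 comes to 355°; it is about 360° in the chair and about 360° in the twist-boat. At the top of the barrier the tilt about N4-C10, counted from flat, comes to about 15°. The zero is the starting form, with gas-phase electronic energy. The climb from the chair meets a barrier of 8.8 kcal/mol. The path began from one initial conformer. End minus start comes to 0.6 kcal/mol, and the two count as level. The step stops before the opposite chair, which was left out.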